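The bonds to be made and broken all lie among the labelled atoms of `COC(=O)[C@H]1[C@H](C(F)(F)F)[C@@:6]2(C)[N:7]=[N:5][C@@H:2]1[N:3]=[N:4]2>>COC(=O)[C@H]1[C@H](C(F)(F)F)[C:6](C)=[N:7][N:5]=[CH:2]1.[N:3]#[N:4]`. The reactant is one neutral molecule in which C2 and C6 are joined by three separate links. One link runs through N3 and N4, with N3 bonded to C2 and N4 bonded to C6. A second runs through N5 and N7, with N5 bonded to C2 and N7 bonded to C6. Each of these two nitrogen pairs is drawn with a double bond between its atoms. The third link consists of two unlabelled carbons bonded to each other, each bearing one hydrogen. The carbon attached to C2 bears the methyl ester group, and the carbon attached to C6 bears the trifluoromethyl group. C2 itself bears a hydrogen, and C6 bears a methyl group. No pair of atoms that is unbonded in the reactant becomes bonded. C6-N4 and N3-C2 break, and N3 and N4 leave as a molecule of dinitrogen, in which N3-N4 rises to a triple bond. C6-N7 and C2-N5 each rise to a double bond, and N5-N7 drops to a single bond. The organic product has one six-membered ring, with two adjacent ring nitrogens. We have computed 30 reactions of this reaction's class ourselves and counted them into a card (a summary in numbers, counted over reactions of one class); as drawn, each of them is a retro-Diels-Alder loss of dinitrogen from the bridged adduct of an azine and an alkene or allene; all of them start from the adduct of 3-methyl-1,2,4,5-tetrazine and an (E)-1,2-disubstituted alkene. A barrier counts from the minimum at the reactant end of the path; all energies are electronic, at ωB97M-V/def2-TZVP//B3LYP-D3(BJ)/def2-SVP in the gas phase. The barriers on the card centre on a median of 12.0 kcal/mol and, for eight of ten, stay between 11.4 kcal/mol and 13.0 kcal/mol. The card's test on itself: each member is left out in turn and given the median of the others; the mean absolute error is 0.6 kcal/mol, and 100% of the estimates lie within two kcal/mol. For this reaction the estimate, the median of the other members, is 12.0 kcal/mol. Computed, this reaction's barrier comes to 12.4 kcal/mol. This reaction's barrier falls inside the span of eight of ten of the card's barriers. At 0.4 kcal/mol too low, the estimate's miss is smaller than the card's mean error of 0.6 kcal/mol. Of the two breaking bonds the card counts, in each reaction, the shorter and the longer; at the saddle point, the shorter breaking bond (N3-C2 here) measures 1.77 Å to 1.81 Å in eight of ten of the card's reactions, 1.79 Å by the card's estimate and 1.79 Å in the calculation; the longer breaking bond (C6-N4 here) measures 1.81 Å to 1.85 Å in eight of ten of the card's reactions, 1.83 Å by the card's estimate and 1.84 Å in the calculation.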